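At the saddle point of the step `[CH:7]#[N+:2][O-:3].O=C1C=C(Br)C(=O)[CH:5]=[CH:8]1>>O=C1C=C(Br)C(=O)[C@H:5]2[CH:7]=[N:2][O:3][C@@H:8]12`, the reacting atoms C7, N2, O3, C8 and C5 form a ring of five atoms. The step drawn here, read from left to right, is a 1,3-dipolar cycloaddition of a nitrile oxide to an alkene.

The drawn structures fix what has to change. The nitrile oxide `[CH:7]#[N+:2][O-:3]` carries a formal positive charge on N2 and a formal negative charge on O3, and its carbon, C7, bears one hydrogen. The partner `O=C1[CH:8]=[CH:5]C(=O)C(Br)=C1` is a six-membered carbon ring with two carbonyl groups and one bromine, and the ring double bond that reacts, C5-C8, is the one whose carbons carry hydrogen. Two bonds form: C7-C5 and O3-C8. C5-C8 drops to a single bond, and C7-N2, drawn triple on the left, is drawn double on the right.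

The saddle point and the minima on both sides were optimised at B3LYP-D3(BJ)/def2-SVP, and every other level here is a single point on those structures. Three questions are open. How high is the barrier at the level of the optimisation? What does each single point give for this same saddle point? And how far does each of those barriers lie from the first?

Unless something else is named, an energy here is an electronic energy at B3LYP-D3(BJ)/def2-SVP in the gas phase and a barrier is counted from the separated molecules. For the optimised saddle point, the calculation finds a 6.7 kcal/mol barrier at B3LYP-D3(BJ)/def2-SVP in the gas phase, in electronic energy, above the separated molecules. The first single point yields a 13.2 kcal/mol barrier at B3LYP/def2-SVP//B3LYP-D3(BJ)/def2-SVP in the gas phase, in electronic energy, above the separated molecules. The second yields a 13.8 kcal/mol barrier at M06-2X/def2-TZVP//B3LYP-D3(BJ)/def2-SVP in the gas phase, in electronic energy, above the separated molecules. The third comes to an 11.1 kcal/mol barrier at ωB97M-V/def2-TZVP//B3LYP-D3(BJ)/def2-SVP in the gas phase, in electronic energy, above the separated molecules, and the fourth comes to a 13.0 kcal/mol barrier at ωB97X-D/def2-TZVP//B3LYP-D3(BJ)/def2-SVP in the gas phase, in electronic energy, above the separated molecules.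

The two ends of the step can be set against each other in the same way. For the optimised minima, the calculation arrives at a reaction energy of -33.0 kcal/mol at B3LYP-D3(BJ)/def2-SVP in the gas phase, in electronic energy, between the separate, relaxed molecules of the two sides. The single points supply a reaction energy of -27.7 kcal/mol at B3LYP/def2-SVP//B3LYP-D3(BJ)/def2-SVP in the gas phase, in electronic energy, between the separate, relaxed molecules of the two sides and a reaction energy of -36.9 kcal/mol at M06-2X/def2-TZVP//B3LYP-D3(BJ)/def2-SVP in the gas phase, in electronic energy, between the separate, relaxed molecules of the two sides. The remaining two supply a reaction energy of -40.3 kcal/mol at ωB97M-V/def2-TZVP//B3LYP-D3(BJ)/def2-SVP in the gas phase, in electronic energy, between the separate, relaxed molecules of the two sides and a reaction energy of -36.3 kcal/mol at ωB97X-D/def2-TZVP//B3LYP-D3(BJ)/def2-SVP in the gas phase, in electronic energy, between the separate, relaxed molecules of the two sides.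

That leaves the distance of each single point from the level of the optimisation, taken in the same sequence. To begin with, set against B3LYP-D3(BJ)/def2-SVP, B3LYP/def2-SVP//B3LYP-D3(BJ)/def2-SVP raises the barrier, counted from the separated molecules, by 6.5 kcal/mol; both barriers are in electronic energy in the gas phase. Next, set against B3LYP-D3(BJ)/def2-SVP, M06-2X/def2-TZVP//B3LYP-D3(BJ)/def2-SVP raises the barrier, counted from the separated molecules, by 7.1 kcal/mol; both barriers are in electronic energy in the gas phase. Then, set against B3LYP-D3(BJ)/def2-SVP, ωB97M-V/def2-TZVP//B3LYP-D3(BJ)/def2-SVP raises the barrier, counted from the separated molecules, by 4.4 kcal/mol; both barriers are in electronic energy in the gas phase. Lastly, set against B3LYP-D3(BJ)/def2-SVP, ωB97X-D/def2-TZVP//B3LYP-D3(BJ)/def2-SVP raises the barrier, counted from the separated molecules, by 6.3 kcal/mol; both barriers are in electronic energy in the gas phase.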